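Structures before anything else: `C[CH:5]([CH3:4])[S@@+:7](C)[CH-:8]C1OCCO1>>C[CH:5]=[CH2:4].C[S:7][CH2:8]C1OCCO1`. S7 carries the positive formal charge and three carbons: a methyl group, C5 and C8. C5 is the middle carbon of an isopropyl group, so it bears a methyl group and C4, and H4 is one of the hydrogens on C4. C8 carries the negative formal charge, and its neighbour apart from S7 is the acetal carbon of a dioxolane ring. That ring has five members, two of them oxygens.

Now the right side against the left. H4-C8 forms, H4-C4 breaks, C5-S7 breaks, and C4-C5 rises to a double bond. Walking the chain H4, C4, C5, S7, C8 gives the atoms involved. S7 keeps its methyl group and C8, so the ring stays on the sulfide, and C4 and C5 leave with the other methyl group as propene.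

The step drawn here, read from left to right, is an alpha',beta elimination of a free sulfonium ylide over five centres, the ylide carbon taking the beta hydrogen, giving an alkene and a sulfide.

What I want to pin down: how high is the barrier, from which minimum is it counted, how does the number move from one level of theory to the next, and what does a solvent model do to it?

Energies are given in electronic energy at ωB97M-V/def2-TZVP//B3LYP-D3(BJ)/def2-SVP in the gas phase and a barrier is counted from the reactant at its lowest located minimum, unless something else is named. For this saddle point the calculation gives a 23.8 kcal/mol barrier at ωB97M-V/def2-TZVP//B3LYP-D3(BJ)/def2-SVP in the gas phase, in electronic energy, above the reactant at its lowest located minimum.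

Starting point next. The left side is one molecule. The path itself carries a 23.8 kcal/mol barrier at ωB97M-V/def2-TZVP//B3LYP-D3(BJ)/def2-SVP in the gas phase, in electronic energy, above the minimum at the reactant end of the path.

On to the level of theory: level after level on the same structures (the saddle point and the minima on both sides, from B3LYP-D3(BJ)/def2-SVP), the barrier in electronic energy above the reactant at its lowest located minimum in the gas phase reads 14.0 kcal/mol at B3LYP-D3(BJ)/def2-SVP, 14.7 kcal/mol at B3LYP/6-31G(d), 18.7 kcal/mol at M06-2X/6-31G(d), 18.8 kcal/mol at ωB97X-D/def2-SVP and 23.8 kcal/mol at ωB97M-V/def2-TZVP. Now the shifts, each against the level of the geometries. For the first pair, going from B3LYP-D3(BJ)/def2-SVP to B3LYP/6-31G(d)//B3LYP-D3(BJ)/def2-SVP, in electronic energy in the gas phase, moves the barrier, counted from the reactant at its lowest located minimum, by 0.7 kcal/mol: the two values count as about the same. The next pair is this one: going from B3LYP-D3(BJ)/def2-SVP to M06-2X/6-31G(d)//B3LYP-D3(BJ)/def2-SVP, in electronic energy in the gas phase, raises the barrier, counted from the reactant at its lowest located minimum, by 4.7 kcal/mol. For the third, going from B3LYP-D3(BJ)/def2-SVP to ωB97X-D/def2-SVP//B3LYP-D3(BJ)/def2-SVP, in electronic energy in the gas phase, raises the barrier, counted from the reactant at its lowest located minimum, by 4.8 kcal/mol.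

Solvent comes last, with two continuum models in each of two solvents, one solvent at a time. Going from the gas phase to a conductor-like polarizable continuum model of acetonitrile at B3LYP-D3(BJ)/def2-SVP, in electronic energy, moves the barrier, counted from the reactant at its lowest located minimum, by 1.0 kcal/mol: the two values count as about the same, and going from the gas phase to the SMD (solvation model based on density) continuum model of acetonitrile at B3LYP-D3(BJ)/def2-SVP, in electronic energy, moves the barrier, counted from the reactant at its lowest located minimum, by 0.8 kcal/mol: the two values count as about the same. Then the second solvent: going from the gas phase to a conductor-like polarizable continuum model of toluene at B3LYP-D3(BJ)/def2-SVP, in electronic energy, moves the barrier, counted from the reactant at its lowest located minimum, by 0.5 kcal/mol: the two values count as about the same, and going from the gas phase to the SMD (solvation model based on density) continuum model of toluene at B3LYP-D3(BJ)/def2-SVP, in electronic energy, moves the barrier, counted from the reactant at its lowest located minimum, by 0.1 kcal/mol: the two values count as about the same.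

Where does the step lead? The step has a reaction energy of -28.4 kcal/mol at B3LYP-D3(BJ)/def2-SVP in the gas phase, in electronic energy, between the minima at the two ends of the path. The step shows a reaction energy of -25.4 kcal/mol at ωB97M-V/def2-TZVP//B3LYP-D3(BJ)/def2-SVP in the gas phase, in electronic energy, between the minima at the two ends of the path.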